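`N[CH:9]1[C:2](=O)[O:5][CH2:7]1`

A: Two bonds have to go: C9-C7 breaks and C2-O5 breaks. Nothing new forms between atoms that were apart.
B: Show me the starting structure.
A: It is `N[CH:9]1[C:2](=O)[O:5][CH2:7]1`, a ring of C9, C2, O5 and C7. C9 carries the amino group, C2 carries the carbonyl oxygen, C7 is a methylene.
B: Then cutting those two bonds splits the ring into two fragments.
A: Yes. C9 and C2 stay joined and leave as `N[CH:9]=[C:2]=O`. O5 and C7 stay joined and leave as `[CH2:7]=[O:5]`.
B: And the two bonds that survive?
A: C9-C2 rises to a double bond, and C7-O5 rises to a double bond. The drawn products show both.
B: What does the saddle point look like?
A: There the reacting atoms form a ring of four atoms: C9, C2, O5, C7.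
B: So the question is how high the climb is, and what the fragments cost against the ring. Fix your convention before you quote anything.
A: Gladly: what follows is electronic energy at B3LYP-D3(BJ)/def2-SVP in the gas phase wherever nothing else is named, with each barrier counted from the minimum at the reactant end of the path.
B: Then the climb on the geometry's own surface?
A: The calculation gives a barrier of 51.4 kcal/mol in electronic energy above the minimum at the reactant end of the path at B3LYP-D3(BJ)/def2-SVP in the gas phase.
B: And the two ends of the path?
A: Between them the calculation gives a reaction energy of 33.7 kcal/mol in electronic energy between the minima at the two ends of the path at B3LYP-D3(BJ)/def2-SVP in the gas phase.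
B: Now keep the functional and the basis set but leave out the dispersion term. What comes out?
A: A single point on each stationary structure yields a barrier of 51.7 kcal/mol in electronic energy above the minimum at the reactant end of the path at B3LYP/def2-SVP//B3LYP-D3(BJ)/def2-SVP in the gas phase.
B: How does that sit against the first value?
A: According to the calculation, going from B3LYP-D3(BJ)/def2-SVP to B3LYP/def2-SVP//B3LYP-D3(BJ)/def2-SVP, in electronic energy in the gas phase, moves the barrier, counted from the minimum at the reactant end of the path, by 0.3 kcal/mol, which counts as about the same.
B: And the reaction energy there?
A: The calculation gives a reaction energy of 32.7 kcal/mol in electronic energy between the minima at the two ends of the path at B3LYP/def2-SVP//B3LYP-D3(BJ)/def2-SVP in the gas phase.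
B: Next, change functional and basis set alike. What is the climb then?
A: The single points yield a barrier of 57.9 kcal/mol in electronic energy above the minimum at the reactant end of the path at ωB97M-V/def2-TZVP//B3LYP-D3(BJ)/def2-SVP in the gas phase.
B: The reaction energy?
A: The calculation gives a reaction energy of 36.0 kcal/mol in electronic energy between the minima at the two ends of the path at ωB97M-V/def2-TZVP//B3LYP-D3(BJ)/def2-SVP in the gas phase.
B: And how does this barrier stand against the geometry's own level?
A: By the calculation, going from B3LYP-D3(BJ)/def2-SVP to ωB97M-V/def2-TZVP//B3LYP-D3(BJ)/def2-SVP, in electronic energy in the gas phase, raises the barrier, counted from the minimum at the reactant end of the path, by 6.6 kcal/mol.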